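Which bonds change in this step, and how far is its barrier corrected? In `[H]/N=C\[C:3](=C)[C:6](=[CH2:2])[NH2:7]>>[H]/N=C\[C:3](=C)[CH2:2][C-:6]=[NH2+:7]`, C6 bears the amino group at N7 and the methylene end C2, and its third neighbour is C3, which bears a further methylene group and an imine carbon. The class of this step gathers steps that start from one molecule, drawn from a public data set and recomputed at one level, in each of which, as here, a carbon-carbon bond forms, a carbon-carbon bond breaks, a carbon-nitrogen single bond becomes a double bond and a carbon-carbon double bond becomes a single bond. The sorting looks at the changing bonds and at which of them share an atom, at nothing beyond in the molecule; the members hold up to 10 non-hydrogen atoms. The reactant is a neutral open chain with two carbon-carbon double bonds, C6-C2 and the one from C3 to its methylene group, and a single bond C6-C3 joining them. C3-C2 forms and C6-C3 breaks, which gives C3 the neighbour C2 in place of C6. C6-C2 drops to a single bond, and C6-N7 rises to a double bond. At the saddle point C2, C3 and C6 form a three-membered ring, and N7 lies outside it. The product is neutral overall and carries two formal charges: C6 now has a formal negative charge and two neighbours, C2 and N7, while N7 has the formal positive charge, and C2 is a methylene link between C3 and C6. In this class one molecule passes through the saddle point; its barriers here are measured from the minimum at the reactant end of the path, at B3LYP-D3(BJ)/def2-SVP, gas phase, on that level's own geometries and harmonic frequencies. Zero-point energy is what a molecule's vibrations keep at absolute zero; a barrier takes in its change from starting point to saddle point. In electronic energy the barrier is 64.9 kcal/mol, with zero-point energy 62.3 kcal/mol: this step's correction comes to -2.6 kcal/mol. Over 110 counted steps of the class: a median correction of -2.0 kcal/mol, -2.6 kcal/mol to -1.6 kcal/mol for four in five; this step's correction lies at the lower end of that range. For a further step of the class: its electronic barrier less 2.0 kcal/mol, margin 0.6 kcal/mol: enough in at least four of five counted steps. Here: 64.9 kcal/mol less 2.0 kcal/mol leaves 62.9 kcal/mol, against 62.3 kcal/mol computed: 0.6 kcal/mol apart, inside the margin.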